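The part that moves is an amide link: a carbonyl carbon bonded to a nitrogen that carries one hydrogen and one ring carbon. In `NC(c1nn([cH:8][c:3]1[NH:4][C:7]([c:5]1[cH:1]ccc([n:9]1)-c1ccsc1)=[O:2])C)=O`, compound P, that link is C7-N4, with oxygen O2 on C7 and hydrogen H4 on N4. In `[c:12]1([NH:14][C:13]([CH2:11]N2CCCCC2)=[O:10])c[nH]c(c1C)/C=C1\C(=O)Nc2ccc(F)cc12`, compound Q, it is C13-N14, with oxygen O10 on C13 and hydrogen H14 on N14. Each shows a rotation about the bond from carbon to nitrogen in an N-aryl amide. What's alike in the drawings: each amide nitrogen sits on a five-membered aromatic ring, through C3 in compound P and through C12 in compound Q. What differs is mostly on the carbonyl side. C7 is bonded to C5 of a six-membered aromatic ring, and N9 is the ring atom beside C5, which makes H4 and N9 a contact worth tracking. C13 instead carries the methylene C11, whose other bond goes to the nitrogen of a saturated six-membered ring. The source of both energies and geometries is OrbMol v2, a neural network potential.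

Compound P first. Before the turn C3 of compound P stands on the side of O2, and after the turn H4 does. Before the turn the dihedral angle O2-C7-N4-H4 of compound P is about 180°, at the saddle point 67°, after the turn about 10°. The torsion angle O2-C7-N4-C3 of compound P moves from about 0° through -62° at the saddle to about -165°. At the saddle point both groups on N4 of compound P lean toward O2, one on each face of the carbonyl plane. At the saddle point C7-N4 of compound P comes to 1.43 Å; it is 1.35 Å before the turn and 1.36 Å after the turn. The angle sum at N4 of compound P moves from 360° through about 340° at the transition state to 360°. H4···N9 of compound P moves from 2.2 Å through 3.5 Å at the saddle point to 3.8 Å. The group joined through C3-N4 of compound P turns as well. At the transition state the twist about C3-N4 (zero when flat) of compound P comes to about 40°; it is about 0° before the turn and about 15° after the turn. On the carbonyl side, the aromatic ring joins in too. The departure from flat about C7-C5 of compound P goes from about 0° before the turn to about 15° in the transition state and to about 30° after the turn. Now the energy scale. The measure is gas-phase electronic energy, from the starting form. A climb of 26.2 kcal/mol to the saddle point for compound P pairs with 14.7 kcal/mol for the reverse step of compound P. The second minimum of compound P sits 11.5 kcal/mol above the first. The potential approximates ωB97M-V in def2-TZVPD.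

On to compound Q, with its methylene arm on the carbonyl carbon. Before the turn C12 of compound Q stands on the side of O10, and after the turn H14 does. Before the turn C13-N14 of compound Q is 1.36 Å, at the transition state 1.45 Å, after the turn 1.37 Å. A turn about C12-N14 of compound Q comes with the motion. A turn about C13-C11 of compound Q comes with the motion. The computation shows a barrier of 16.0 kcal/mol for compound Q. One starting conformer of each molecule was followed. The end of compound Q lies 1.0 kcal/mol above the start. Each molecule has a single located saddle point here, and more may exist. Now the two side by side. Compound P has the higher barrier, 10.2 kcal/mol above that of compound Q. Back to the drawings for a moment: the ring atom N9 beside C5 belongs to compound P alone, and the methylene C11 with its saturated ring belongs to compound Q alone. These are different molecules, so a gap in barrier need not come from the axis alone.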